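A: The forecaster saw only the drawn structures and the bonds that change, and it saw no computed number.

B: What is drawn?

A: `O=C([O-])c1ccc([S@@+:4](Cc2cccc(C(F)(F)F)c2)[O-:7])cn1.c1cc([CH2:3][Br:8])ccc1F>>O=C([O-])c1ccc([S@@+:4](Cc2cccc(C(F)(F)F)c2)[O:7][CH2:3]c2ccc(F)cc2)cn1.[Br-:8]`. The substrate is a pyridine ring bearing a carboxylate group and S4. S4 carries a formal positive charge, O7 with a formal negative charge, and a methylene linked to a ring with a trifluoromethyl group. In the fluorobenzyl bromide, C3 is a methylene between Br8 and a ring with a para fluorine.

B: Which bonds change as drawn?

A: O7-C3 forms and C3-Br8 breaks. In the product O7 sits on both S4 and C3, and bromide stands apart.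

A: What happens here is a displacement of halide from an alkyl halide by an anion.

B: What did the forecaster make of the barrier?

A: The forecaster reasoned that O7 should be a weak nucleophile because sulfur would keep its charge tightly bound. It reasoned that a new positive sulfur centre and a departing bromide would separate charge with nothing to stabilise them. It expected help from the benzylic ring, which should stabilise a cation-like carbon.

B: And the lengths at the saddle point?

A: The forecaster expected an uphill step and a late transition state. It reasoned that C3-Br8 should be strongly stretched there, and that O7-C3 should remain long.

B: What supplies the numbers?

A: The energies and geometries rest on OrbMol v2, a neural network potential. Numbers mean gas-phase free energy (Grimme's treatment of low modes, 298 K, 1 atm), counted from the complex of the two partners, except where stated.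

B: How large is the barrier?

A: The calculation yields a 33.4 kcal/mol barrier. The blind guess of 29.0 kcal/mol for the barrier ended up 4.4 kcal/mol too low. The path was followed from a single initial conformer.

B: Where do the bonds stand at the transition state?

A: GFN2-xTB provided the Wiberg bond orders and the charges. The saddle point has a bond order of 0.43 for O7-C3 in the transition state, a bond order of 0.34 for C3-Br8 and a bond order of 1.49 for S4-O7.

B: Does charge move between the partners?

A: In the computed structure, the substrate has given up charge at the transition state, and the fluorobenzyl bromide has taken up charge at the transition state.

B: Now the lengths, with the bond that breaks.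

A: The optimised structures have C3-Br8 measuring 1.97 Å at the path's reactant end and C3-Br8 measuring 2.73 Å in the transition state. The guess of 2.50 Å for C3-Br8 turned out 0.23 Å too short.

B: And the new bond?

A: Computed, it shows O7-C3 at 1.48 Å at the product end and O7-C3 measuring 1.82 Å in the transition state. The guess of 2.00 Å for O7-C3 ended up 0.18 Å too long. The potential aims to copy ωB97M-V/def2-TZVPD.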